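`C[C:4](C)=[CH2:5].C[C:2](=[O:3])[O:8][OH:10]>>C[C:4]1(C)[CH2:5][O:10]1.C[C:2]([OH:3])=[O:8]`

`C[C:4](F)=[CH2:5].C[C:2](=[O:3])[O:8][OH:10]>>C[C@@:4]1(F)[CH2:5][O:10]1.C[C:2]([OH:3])=[O:8]`

The pair shown is made of two reactions of a single class: from left to right as drawn, an epoxidation of an alkene by a peracid (the Prilezhaev reaction) each time.

Same in both members: the left-hand side holds the peracid, the right-hand side the carboxylic acid, and C5 is a methylene end. Each left-hand side also holds an alkene, each right-hand side the epoxide of that alkene, with C4, C5 and O10 in the ring. New on the right-hand side, for both members: C5-O10, C4-O10 and H10-O3. Gone: O10-H10 and O10-O8. C5-C4 drops to a single bond, C2-O3 drops to a single bond, and O8-C2 rises to a double bond. C4 carries a methyl group in both members; its second substituent is the changed group, a methyl group in the methyl member and a fluoro group in the fluoro member. That group sits directly on C4, an atom whose bonds change: on the alkene carbon on the left-hand side, on the ring carbon on the right-hand side.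

Only the level changes; the reaction energies stay electronic and in the gas phase; which member has the lower, that is the more negative, reaction energy is said only for differences above 1.0 kcal/mol; structures are not part of the comparison: reactants and products are those optimised at B3LYP-D3(BJ)/def2-SVP for both levels; for both members the reaction energy is taken between the separate, relaxed molecules of the two sides, right-hand side less left-hand side.

For the reaction energy at M06-2X/def2-TZVP the calculation returns -54.2 kcal/mol for the methyl member and -56.1 kcal/mol for the fluoro member; the two differ by 1.9 kcal/mol, with the fluoro member the lower.

The methyl member's reaction energy at ωB97M-V/def2-TZVP amounts to -51.0 kcal/mol, the fluoro member's to -53.1 kcal/mol; the two differ by 2.1 kcal/mol, with the fluoro member the lower.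

Run the fluoro member's reaction forwards and the methyl member's backwards, on paper: the energy of that exchange is the fluoro member's reaction energy less the methyl member's.

Putting ωB97M-V/def2-TZVP in place of M06-2X/def2-TZVP shifts the methyl member's reaction energy by +3.2 kcal/mol and the fluoro member's by +3.0 kcal/mol; the difference between the two changes by 0.2 kcal/mol, from -1.9 kcal/mol to -2.1 kcal/mol.

The count for this class covers 570 pairs built from 412 reactions: a reaction energy shifts by 3.1 kcal/mol in the median, a difference by 0.1 kcal/mol (sizes only); eight in ten differences change by 0.4 kcal/mol at most; for the 315 pairs that can be ranked at M06-2X/def2-TZVP, the ranking at ωB97M-V/def2-TZVP is the same in 292, reversed in none and too close to call in 23; that count includes this pair.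

For a pair of the class that was not counted, take the difference as it stands at M06-2X/def2-TZVP and use that value at ωB97M-V/def2-TZVP: eight pairs out of ten stay within 0.4 kcal/mol; of the 315 ranked pairs the ranking survives in 292; the 0.1 kcal/mol of a difference compares with 3.1 kcal/mol for a reaction energy on its own: at least double; whether either level is right in itself, these counts do not say.

In this pair the difference changes by 0.2 kcal/mol, within the rule's 0.4 kcal/mol; at M06-2X/def2-TZVP as at ωB97M-V/def2-TZVP, the lower reaction energy belongs to the fluoro member.

How often such an estimate holds was counted on some computed cases of the class; for further cases it may hold less often.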